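The bonds to be made and broken can be read from the two sides of `[CH:8]#[N+:3][S-:6].CC(=O)c1ccc([C:2]#[CH:1])cc1>>CC(=O)c1ccc(-[c:2]2[s:6][n:3][cH:8][cH:1]2)cc1`.

As drawn, from left to right, this step is a 1,3-dipolar cycloaddition of a nitrile sulfide to an alkyne.

What meets on the left? One molecule is `[CH:8]#[N+:3][S-:6]`, a chain of three heavy atoms: C8 carries one hydrogen and a triple bond to N3, and S6 is the terminal atom at the other end. N3 bears a formal positive charge and S6 a formal negative charge. The other molecule is `[CH:1]#[C:2]c1ccc(C(C)=O)cc1`, an alkyne with the triple bond C1-C2. C1 is the terminal carbon and carries one hydrogen; C2 carries a benzene ring, and an acetyl group stands para to C2 on that ring.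

What stands on the right? A single molecule, `CC(=O)c1ccc(-c2ccns2)cc1`: an isothiazole, with a five-membered ring of three carbons, one nitrogen and one sulfur, and a para-acetylphenyl group on one ring carbon.

Which bonds are new? Two bonds form, C8-C1 and S6-C2. C8-C1 joins the two carbons that carry hydrogen, and S6-C2 joins sulfur to the carbon that carries the benzene ring.

Which bonds are gone? No pair of bonded atoms is parted. C8-N3 and C1-C2 are triple on the left and, in a Kekulé drawing of the ring, double on the right. The formal charges on N3 and S6 are absent on the right.

Throughout this class two molecules become one; both reaction energies are differences between the separate, relaxed molecules of the two sides, product side less reactant side; everything here is at B3LYP-D3(BJ)/def2-SVP in the gas phase, the geometries and harmonic frequencies too; 298.15 K, every species an ideal gas at 1 atm.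

This step's reaction energy: -84.8 kcal/mol in electronic energy, -67.9 kcal/mol in free energy; the correction is +16.9 kcal/mol.

Two molecules end as one, so free motion has turned into vibration: the entropy term alone comes to +13.2 kcal/mol; the remaining +3.7 kcal/mol of the correction comes from zero-point energy and thermal enthalpy.

For the 22,021 computed steps of whatever class in which two molecules become one, the largest with 28 non-hydrogen atoms, +18.1 kcal/mol is the median correction, and from +16.1 kcal/mol to +19.7 kcal/mol lie four in five; a step of an unknown class can go by this: add 18.1 kcal/mol to its electronic reaction energy, give or take 2.0 kcal/mol. The margin is too narrow for some kinds of joining, though, whose correction is only about 15 kcal/mol.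

Counting this class alone, 396 steps give a median correction of +17.4 kcal/mol, four in five between +15.9 kcal/mol and +19.4 kcal/mol; this step lies inside that range.

With the class known, add 17.4 kcal/mol to a further step's electronic reaction energy to get the one in free energy, with a margin of 2.0 kcal/mol, that range's farthest reach from its median; what the margin covers is the correction's spread, not the error of a reaction energy.

Worked on this step, the rule by the count of molecules gives -66.7 kcal/mol; computed: -67.9 kcal/mol; 1.2 kcal/mol apart, inside the count's margin of 2.0 kcal/mol.

Worked with the class's median, -84.8 kcal/mol plus 17.4 kcal/mol comes to -67.4 kcal/mol, 0.5 kcal/mol from the computed -67.9 kcal/mol, inside the class's margin of 2.0 kcal/mol; the nearer estimate is the class's.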